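Look at `C1CC1[N+:9](=[CH2:1])[O-:3].FC(F)(F)C[C:7]#[CH:5]>>FC(F)(F)C[C:7]1=[CH:5][CH2:1][N:9](C2CC2)[O:3]1` and start with the bonds you have to make: C1-C5 and O3-C7 form. Two drawn bonds change as well: C1-N9 drops to a single bond, and C5-C7 drops to a double bond. What do the two partners bring? On the left, C1 is a methylene end joined to N9, and N9 also carries O3 and a cyclopropyl ring, with a formal plus on N9 and a formal minus on O3. On the right, C5 is the terminal carbon of the triple bond, and C7 carries a methylene that holds the trifluoromethyl group. In the drawn product, C1, C5, C7, O3 and N9 make up a ring of five atoms.

The step drawn here, read from left to right, is a 1,3-dipolar cycloaddition of a nitrone to an alkyne.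

So how high is the barrier? And when one saddle point can be quoted as several numbers, which number do you mean? Fix the convention now: unless something else is named, an energy here is an electronic energy at ωB97M-V/def2-TZVP on geometries from B3LYP-D3(BJ)/def2-SVP in the gas phase and a barrier is counted from the separated molecules. For this saddle point, the calculation gives a barrier of 11.4 kcal/mol at ωB97M-V/def2-TZVP//B3LYP-D3(BJ)/def2-SVP in the gas phase, in electronic energy, above the separated molecules.

Now walk through the kinds of energy. Zero-point energy is the vibrational energy that a molecule keeps even in its lowest vibrational state. Include it and you have a barrier of 12.3 kcal/mol at ωB97M-V/def2-TZVP//B3LYP-D3(BJ)/def2-SVP in the gas phase, in electronic energy with zero-point energy, above the separated molecules. What about enthalpy? Here you find a barrier of 12.0 kcal/mol at ωB97M-V/def2-TZVP//B3LYP-D3(BJ)/def2-SVP in the gas phase, in enthalpy, above the separated molecules. Free energy comes next, and the harmonic treatment yields a barrier of 24.3 kcal/mol at ωB97M-V/def2-TZVP//B3LYP-D3(BJ)/def2-SVP in the gas phase, in free energy (harmonic, 1 atm), above the separated molecules. How do the low modes enter? Treated after Grimme, they bring a barrier of 25.5 kcal/mol at ωB97M-V/def2-TZVP//B3LYP-D3(BJ)/def2-SVP in the gas phase, in free energy (low modes after Grimme, 1 atm), above the separated molecules. And the standard state? Here you meet a barrier of 22.4 kcal/mol at ωB97M-V/def2-TZVP//B3LYP-D3(BJ)/def2-SVP in the gas phase, in free energy (harmonic, 1 M), above the separated molecules, and beside it a barrier of 23.6 kcal/mol at ωB97M-V/def2-TZVP//B3LYP-D3(BJ)/def2-SVP in the gas phase, in free energy (low modes after Grimme, 1 M), above the separated molecules.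

Now keep the geometries and change the level of theory. In the calculation, one set of structures, the saddle point and the minima on both sides as optimised at B3LYP-D3(BJ)/def2-SVP, gives a barrier in electronic energy above the separated molecules in the gas phase of 6.7 kcal/mol at B3LYP-D3(BJ)/def2-SVP, 12.3 kcal/mol at B3LYP/6-31G(d), 10.9 kcal/mol at M06-2X/6-311+G(d,p), 8.7 kcal/mol at M06-2X/6-31G(d) and 11.4 kcal/mol at ωB97M-V/def2-TZVP. How does each stand against the level that made the geometries? First, with B3LYP-D3(BJ)/def2-SVP as the reference, B3LYP/6-31G(d)//B3LYP-D3(BJ)/def2-SVP gives a barrier, counted from the separated molecules, that is 5.6 kcal/mol higher, in electronic energy in the gas phase. Next, with B3LYP-D3(BJ)/def2-SVP as the reference, M06-2X/6-311+G(d,p)//B3LYP-D3(BJ)/def2-SVP gives a barrier, counted from the separated molecules, that is 4.2 kcal/mol higher, in electronic energy in the gas phase. Then, with B3LYP-D3(BJ)/def2-SVP as the reference, M06-2X/6-31G(d)//B3LYP-D3(BJ)/def2-SVP gives a barrier, counted from the separated molecules, that is 2.0 kcal/mol higher, in electronic energy in the gas phase.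

What does a continuum solvent do to the barrier? Take the two models of the first solvent. At B3LYP-D3(BJ)/def2-SVP, in electronic energy, a conductor-like polarizable continuum model of acetonitrile in place of the gas phase raises the barrier, counted from the separated molecules, by 3.3 kcal/mol. At B3LYP-D3(BJ)/def2-SVP, in electronic energy, the SMD (solvation model based on density) continuum model of acetonitrile in place of the gas phase raises the barrier, counted from the separated molecules, by 2.5 kcal/mol. Now take the second solvent. At B3LYP-D3(BJ)/def2-SVP, in electronic energy, a conductor-like polarizable continuum model of toluene in place of the gas phase raises the barrier, counted from the separated molecules, by 1.8 kcal/mol. At B3LYP-D3(BJ)/def2-SVP, in electronic energy, the SMD (solvation model based on density) continuum model of toluene in place of the gas phase raises the barrier, counted from the separated molecules, by 1.5 kcal/mol.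

Where does the step lead? The path shows a -39.5 kcal/mol reaction energy at B3LYP-D3(BJ)/def2-SVP in the gas phase, in electronic energy, between the minima at the two ends of the path. The step has a -42.7 kcal/mol reaction energy at ωB97M-V/def2-TZVP//B3LYP-D3(BJ)/def2-SVP in the gas phase, in electronic energy, between the minima at the two ends of the path.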